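Every path in today's case starts from the same two molecules. Here they are on the board: `C/[CH:4]=[N+:8](/C)[O-:9]` and `C/[CH:6]=[CH:3]/[N+](=O)[O-]`. Read the labels with me. C4 is double-bonded to N8, N8 carries O9 and a methyl group, and C4 carries a methyl group of its own. N8 has a formal plus charge and O9 a formal minus charge. In the second molecule, C3 and C6 share the double bond; C3 bears the nitro group and C6 a methyl group.

What do all the paths have in common? On each of them two bonds form: C4 goes to one alkene carbon, and O9 goes to the other. C4-N8 drops to a single bond, and C3-C6 drops to a single bond. Each product holds a ring of five atoms: C4, N8, O9, C3 and C6.

Where, then, is the fork? You have two choices to make. One is a matter of connection: which alkene carbon meets O9? With the nitro-bearing carbon at oxygen, the drawing is `C/[CH:4]=[N+:8](/C)[O-:9].C/[CH:6]=[CH:3]/[N+](=O)[O-]>>C[C@@H:4]1[N:8](C)[O:9][C@@H:3]([N+](=O)[O-])[C@@H:6]1C`. Here C4-C6 forms and O9-C3 forms. With the nitro-bearing carbon at carbon, the drawing is `C/[CH:4]=[N+:8](/C)[O-:9].C/[CH:6]=[CH:3]/[N+](=O)[O-]>>C[C@@H:4]1[N:8](C)[O:9][C@@H:6](C)[C@@H:3]1[N+](=O)[O-]`. Here C4-C3 forms and O9-C6 forms. The other choice is a matter of stereochemistry: each connection comes as an endo and an exo path, with the nitro group as the reference group. That gives four paths. What does each transition state look like? How high is each barrier? Does the reaction energy have anything to do with it?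

One convention for the bonds: the bond orders are of Wiberg's kind, in the IAO basis, at B3LYP-D3(BJ)/def2-SVP.

How far apart are the reacting atoms at the top of each path? The optimised structure has lengths of 2.05 Å for C4-C6 and 2.17 Å for O9-C3 at the transition state of the endo nitro-bearing carbon at oxygen path, with a synchronicity of 0.73 at the transition state of the endo nitro-bearing carbon at oxygen path. On average the two forming bonds stand at 40% of their change in bond order at the transition state of the endo nitro-bearing carbon at oxygen path.

Turn now to the other connection. The exo saddle point has lengths of 2.32 Å for C4-C3 and 1.90 Å for O9-C6 at the transition state of the exo nitro-bearing carbon at carbon path, with a synchronicity of 0.79 at the transition state of the exo nitro-bearing carbon at carbon path. On average the two forming bonds stand at 42% of their change in bond order at the transition state of the exo nitro-bearing carbon at carbon path.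

Go back to the oxygen connection for its exo form. Its saddle point shows lengths of 2.05 Å for C4-C6 and 2.16 Å for O9-C3 at the transition state of the exo nitro-bearing carbon at oxygen path, with a synchronicity of 0.76 at the transition state of the exo nitro-bearing carbon at oxygen path. On average the two forming bonds stand at 39% of their change in bond order at the transition state of the exo nitro-bearing carbon at oxygen path.

One path remains, the endo form at the carbon connection. Its saddle point has lengths of 2.24 Å for C4-C3 and 1.92 Å for O9-C6 at the transition state of the endo nitro-bearing carbon at carbon path, with a synchronicity of 0.83 at the transition state of the endo nitro-bearing carbon at carbon path. On average the two forming bonds stand at 41% of their change in bond order at the transition state of the endo nitro-bearing carbon at carbon path.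

Now for the heights. The setting, unless another is named: electronic energy, M06-2X/def2-TZVP//B3LYP-D3(BJ)/def2-SVP, the gas phase, with a barrier measured from the separated molecules. How high does each path go? In rising order of the barrier in electronic energy above the separated molecules at M06-2X/def2-TZVP//B3LYP-D3(BJ)/def2-SVP in the gas phase: the endo nitro-bearing carbon at carbon path, 6.7 kcal/mol; the exo nitro-bearing carbon at carbon path, 9.6 kcal/mol; the exo nitro-bearing carbon at oxygen path, 14.8 kcal/mol, and the endo nitro-bearing carbon at oxygen path, 14.9 kcal/mol, about the same.

Put the two carbon-connection paths side by side. The endo nitro-bearing carbon at carbon path is favoured over the exo nitro-bearing carbon at carbon path, of the paths computed. The barrier in electronic energy above the separated molecules at M06-2X/def2-TZVP//B3LYP-D3(BJ)/def2-SVP in the gas phase of the exo nitro-bearing carbon at carbon path lies 2.9 kcal/mol above that of the endo nitro-bearing carbon at carbon path. Now set the two endo paths next to each other: the barrier in electronic energy above the separated molecules at M06-2X/def2-TZVP//B3LYP-D3(BJ)/def2-SVP in the gas phase of the endo nitro-bearing carbon at oxygen path lies 8.2 kcal/mol above that of the endo nitro-bearing carbon at carbon path. For the whole series, the calculation has a range of 8.2 kcal/mol between the lowest and the highest value of the barrier in electronic energy above the separated molecules at M06-2X/def2-TZVP//B3LYP-D3(BJ)/def2-SVP in the gas phase in the series.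

Where on its path does each transition state stand? The transition state of the endo nitro-bearing carbon at oxygen path is early, and the transition state of the exo nitro-bearing carbon at oxygen path is early. At the carbon connection, the transition state of the endo nitro-bearing carbon at carbon path is central, and the transition state of the exo nitro-bearing carbon at carbon path is central.

Which new bond has come further on the two oxygen-connection paths? At the transition state of the endo nitro-bearing carbon at oxygen path, C4-C6 is further along than O9-C3, and C4-C6 is further along than O9-C3 at the transition state of the exo nitro-bearing carbon at oxygen path.

Now look at the products. In rising order of the reaction energy in electronic energy between the separate, relaxed molecules of the two sides at M06-2X/def2-TZVP//B3LYP-D3(BJ)/def2-SVP in the gas phase: the exo nitro-bearing carbon at oxygen path, -33.0 kcal/mol, and the endo nitro-bearing carbon at oxygen path, -32.9 kcal/mol, about the same; the endo nitro-bearing carbon at carbon path, -31.5 kcal/mol, and the exo nitro-bearing carbon at carbon path, -31.4 kcal/mol, about the same.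

Does the reaction energy go along with the barrier here?

Among the four paths, in every pair that differs in both, the lower barrier in electronic energy above the separated molecules at M06-2X/def2-TZVP//B3LYP-D3(BJ)/def2-SVP in the gas phase goes with the higher reaction energy between the separate, relaxed molecules of the two sides; in one further pair the barrier differs though the reaction energy does not.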